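Question: how does the ring-forming step `Br[C:8]#[N+:9][O-:7].O=C1CCC[CH:4]=[C:1]1Cl>>O=C1CCC[C@H:4]2[C:8](Br)=[N:9][O:7][C@@:1]12Cl` run, how far have its two new bonds come at the saddle point, and how high is the barrier?

Start with the drawn structures. Partner A is `[O-:7][N+:9]#[C:8]Br`, which bears O7, C8 and N9, and partner B is `O=C1CCC[CH:4]=[C:1]1Cl`, which bears C1 and C4. In partner A the carbon C8 carries a bromine and is drawn with a triple bond to N9, which bears a formal positive charge; O7 bears the formal negative charge. In partner B the alkene carbon C1 carries a chlorine and sits next to the ring carbonyl group, whereas C4 carries a hydrogen and has a ring methylene group as its neighbour. Two new bonds are needed: C8-C4 forms and O7-C1 forms. The alkene bond C4-C1 drops to a single bond, and C8-N9 drops to a double bond. The product holds a new ring of five atoms fused to the six-membered ring.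

From the structures alone, the forecaster reasoned that the carbonyl group pulls density toward itself, so that C4 should be the place where the carbon end of partner A gains by bonding. It expected the carbon-carbon bond to be the further developed of the two. The forecaster thought that the oxygen end would trail, since it must reach a carbon with no hydrogen left on it, and that carbon-oxygen bonds should trail in additions of this kind anyway. For the barrier, the forecaster judged that a small, reactive partner A and a carbonyl-bearing alkene should keep the climb down, while the chlorine on C1 and some lost conjugation would add to it.

Now the geometry. The optimised saddle point, where the reacting atoms form a ring of five atoms, has C8-C4 at 2.15 Å and O7-C1 at 2.48 Å at the transition state. The forecast of 2.20 Å for C8-C4 came out 0.05 Å too long, which counts as a hit. For the oxygen end, the forecast of 2.45 Å for O7-C1 came out 0.03 Å too short, which counts as a hit.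

How far has each bond come? A convention is needed here: by bond order is meant the Wiberg bond order in the IAO basis, by charge the IAO charge, at B3LYP-D3(BJ)/def2-SVP. On that scale C8-C4 stands at 33% of its change in bond order at the transition state, and O7-C1 stands at 16% of its change in bond order. The blind forecast that C8-C4 would be further along than O7-C1 at the transition state holds: C8-C4 is further along than O7-C1 at the transition state. As for the sequence, along the path C8-C4 changes before O7-C1, and the path runs in one stage.

What remains is the height of the climb. The convention for energies: barriers are counted from the separated molecules; unless something else is named they are given in electronic energy, in the gas phase, at ωB97M-V/def2-TZVP//B3LYP-D3(BJ)/def2-SVP. The calculation finds a barrier in electronic energy above the separated molecules at ωB97M-V/def2-TZVP//B3LYP-D3(BJ)/def2-SVP in the gas phase that comes to 11.8 kcal/mol. The step ends with a reaction energy in electronic energy between the separate, relaxed molecules of the two sides at ωB97M-V/def2-TZVP//B3LYP-D3(BJ)/def2-SVP in the gas phase that comes to -53.8 kcal/mol. On the barrier, the blind forecast of 13.0 kcal/mol for the barrier in electronic energy above the separated molecules at ωB97M-V/def2-TZVP//B3LYP-D3(BJ)/def2-SVP in the gas phase came out 1.2 kcal/mol too high, which counts as a hit.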